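`C[S@:4](=O)[O:8][CH2:5][C:3]#[C:6]c1ccc(Br)cc1`

What changes between the two sides of this step, atom by atom, and how does the step stand in its class?

Let us begin with what sits at the reacting atoms as drawn: sulfur S4 carries a methyl group and a doubly bonded oxygen, and C6 carries a para-bromophenyl ring. The whole step reads `C[S@:4](=O)[O:8][CH2:5][C:3]#[C:6]c1ccc(Br)cc1>>C[S@:4](=O)(=[O:8])[C:6](c1ccc(Br)cc1)=[C:3]=[CH2:5]`.

As drawn, from left to right, this step is a [2,3] rearrangement of a propargyl sulfinate to an allenyl sulfone.

On the left, S4 is also joined by a single bond to O8, and O8 is joined to the methylene carbon C5. C5 is bonded to C3, and a triple bond links C3 to C6. On the right stands the sulfone: S4 bears its methyl group, two oxygens and C6, while C6, C3 and C5 make up an allene that ends in a methylene group.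

The new bond is C6-S4, which joins the sulfur to the aryl-bearing carbon of the chain. C5-O8 is gone, and C5 carries no oxygen in the product. O8-S4 rises to a double bond, and C3-C5 rises to a double bond as well. C6-C3, triple on the left, is a double bond on the right. In the product, C6 has three neighbours: the aryl ring, S4 and C3.

A reaction energy is the difference between the reactant and the product, each at its lowest located minimum; the geometries come from B3LYP-D3(BJ)/def2-SVP and stay the same at both levels; the energies are electronic, in the gas phase.

For this step the calculation gives a reaction energy of 6.0 kcal/mol at B3LYP/def2-SVP and of 1.7 kcal/mol at B3LYP-D3(BJ)/def2-SVP, a shift of -4.3 kcal/mol.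

Among the 78 steps counted for this class, the shift has a median of -2.6 kcal/mol, eight of ten from -4.3 kcal/mol to -0.1 kcal/mol; among those counted, this step lies at the lower end of that span.

On a further step of the class, the estimate of the reaction energy at B3LYP-D3(BJ)/def2-SVP is the value at B3LYP/def2-SVP less 2.6 kcal/mol, give or take 2.5 kcal/mol, as far as that span reaches from the median; what the margin covers is the shift's spread among the counted steps, not the error of either level.

Applied to this step, the rule turns 6.0 kcal/mol into 3.4 kcal/mol (less 2.6 kcal/mol); at B3LYP-D3(BJ)/def2-SVP the calculation gives 1.7 kcal/mol; 1.7 kcal/mol apart, inside the margin. A basis as small as def2-SVP describes oxidised sulfur poorly. For steps of this kind the more reliable ωB97M-V/def2-TZVP puts the reaction energy about 12 kcal/mol lower than B3LYP-D3(BJ)/def2-SVP does, which would make it about -10 kcal/mol for this step. In electronic energy the step is therefore downhill, not uphill.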